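Start with what the two drawings show. In `C[N-:7][N+:8]#[C:3]C(F)(F)F` a chain of three reacting atoms runs from N7 through N8 to C3. N7 carries a methyl group and is drawn with a negative charge, N8 is drawn with a positive charge, and C3 carries a trifluoromethyl group and is joined to N8 by a triple bond. In `CC(=O)OC[C:4]#[C:6]C` a triple bond joins C4 and C6. C4 carries a methylene that bears the ester group, and C6 carries a plain methyl group. Both ends of the chain and both ends of the triple bond have a substituent on them, and N8 takes no new bond.

Each end of the chain can meet either end of the triple bond, and that makes the fork. One way of pairing the atoms is drawn here: `C[N-:7][N+:8]#[C:3]C(F)(F)F.CC(=O)OC[C:4]#[C:6]C>>CC(=O)OC[c:4]1[n:7](C)[n:8][c:3](C(F)(F)F)[c:6]1C`. On this path 1, C3-C6 forms and N7-C4 forms. On path 2, C3-C4 forms and N7-C6 forms, and the product is `CC(=O)OC[c:4]1[c:3](C(F)(F)F)[n:8][n:7](C)[c:6]1C`. In both products C3, C4, C6, N7 and N8 make up a five-membered ring, and the two compounds are isomers. In the product of path 1, the methylene with the ester group stands next to the methyl-bearing N7, and the methyl on C6 stands next to the trifluoromethyl on C3. In the product of path 2, the methylene with the ester group stands next to the trifluoromethyl on C3, and the methyl on C6 stands next to N7.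

A chemist planning this coupling has two plain questions. How high is the barrier on each path? And what tells the two transition states apart?

Start with path 1. To close the ring, C3 has to reach C6 and N7 has to reach C4. The optimised structure shows lengths of 2.30 Å for C3-C6 and 2.50 Å for N7-C4 at the transition state of path 1. On path 2, C3 has to reach C4 and N7 has to reach C6. Here the optimised structure shows lengths of 2.35 Å for C3-C4 and 2.48 Å for N7-C6 at the transition state of path 2. In each transition state the reacting atoms form a ring of five atoms.

Now the energy of these two structures. What follows is electronic energy at ωB97M-V/def2-TZVP on geometries from B3LYP-D3(BJ)/def2-SVP in the gas phase wherever nothing else is named, with each barrier counted from the separated molecules. Both paths start from the same two molecules. In the calculation, the barrier in electronic energy above the separated molecules at ωB97M-V/def2-TZVP//B3LYP-D3(BJ)/def2-SVP in the gas phase on path 1, 8.3 kcal/mol, and that on path 2, 8.2 kcal/mol, are about the same. Set side by side, the barrier in electronic energy above the separated molecules at ωB97M-V/def2-TZVP//B3LYP-D3(BJ)/def2-SVP in the gas phase of path 2 and that of path 1 lie 0.1 kcal/mol apart, which counts as about the same. Between these two ways of closing the ring, path 2 and path 1 lie too close to name a winner.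

What about the structures themselves? For this comparison, the charges are IAO charges and the bond orders are of Wiberg's kind, in the IAO basis, at B3LYP-D3(BJ)/def2-SVP. Which new bond has come further on path 1? At the transition state of path 1, C3-C6 and N7-C4 are about equally far along. And on path 2? At the transition state of path 2, C3-C4 and N7-C6 are about equally far along. How far along the whole path do the two structures stand? The transition state is early in both paths.

Next come the charges. At the two ends of the chain, the two paths are about the same in the charge on C3 and the charge on N7, all at the transition state. That leaves the two ends of the triple bond, where the ester-bearing methylene and the plain methyl group sit. Path 1 has C4 with a charge of -0.07 e at the transition state of path 1 and C6 with a charge of -0.03 e. Path 2 has C4 with a charge of -0.09 e at the transition state of path 2 and C6 with a charge of -0.02 e.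

Now the two isomers at the end of the paths. For these products, the reaction energy in electronic energy between the separate, relaxed molecules of the two sides at ωB97M-V/def2-TZVP//B3LYP-D3(BJ)/def2-SVP in the gas phase on path 1, -118.6 kcal/mol, is higher than that on path 2, -120.5 kcal/mol. A second pair of barrier values belongs beside the first: the barrier in electronic energy above the separated molecules at B3LYP-D3(BJ)/def2-SVP in the gas phase on path 1, 2.0 kcal/mol, is lower than that on path 2, 3.3 kcal/mol.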